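`C/[CH:2]=[CH:7]/[CH2:1][O:6]/[CH:3]=[CH:4]\C1CCCC1`

Start with the ring of atoms in which the bonds change: C1, C7, C2, C4, C3 and O6. You can trace them in the labelled reactant, `C/[CH:2]=[CH:7]/[CH2:1][O:6]/[CH:3]=[CH:4]\C1CCCC1`. O6 links the methylene carbon C1 to the vinyl carbon C3. On one side of the oxygen stands the butenyl part, with C7 and C2 joined by a double bond and a methyl group on C2. On the other side stands the enol ether part, with C3 and C4 joined by a double bond and a cyclopentyl group on C4.

What has to happen to reach `C[C@@H:2]([CH:7]=[CH2:1])[C@@H:4](C1CCCC1)[CH:3]=[O:6]`? C4-C2 forms and O6-C1 breaks. C3-O6 rises to a double bond, and you get the aldehyde. C1-C7 rises to a double bond, and you get the terminal vinyl group. C4-C3 drops to a single bond, and C7-C2 drops to a single bond. Both C2 and C4 become stereocentres in the product. At the saddle point the reacting atoms form a ring of six atoms, and its shape is a boat.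

The saddle point and the minima on both sides were optimised at B3LYP-D3(BJ)/def2-SVP in the gas phase; every other level is a single point on those structures. How high is the barrier, and how far does the number differ from level to level? You need a convention before any energy: barriers are counted from the reactant at its lowest located minimum; unless something else is named they are given in electronic energy, in the gas phase, at B3LYP-D3(BJ)/def2-SVP.

Now the barriers, one level after another: keeping the structures of the saddle point and of the minima on both sides as B3LYP-D3(BJ)/def2-SVP gave them, the barrier in electronic energy above the reactant at its lowest located minimum in the gas phase is 29.5 kcal/mol at B3LYP-D3(BJ)/def2-SVP, 28.2 kcal/mol at B3LYP-D3(BJ)/6-31G(d), 36.4 kcal/mol at M06-2X/6-311+G(d,p), 37.6 kcal/mol at M06-2X/def2-TZVP, 32.4 kcal/mol at PBE0-D3(BJ)/def2-TZVP and 34.6 kcal/mol at ωB97X-D/6-311+G(d,p).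

What about the energy of the step as a whole? The geometry's own level has a reaction energy of -13.9 kcal/mol in electronic energy between the separate, relaxed molecules of the two sides at B3LYP-D3(BJ)/def2-SVP in the gas phase. With the other basis set you find a reaction energy of -14.7 kcal/mol in electronic energy between the separate, relaxed molecules of the two sides at B3LYP-D3(BJ)/6-31G(d)//B3LYP-D3(BJ)/def2-SVP in the gas phase. Next come a reaction energy of -15.1 kcal/mol in electronic energy between the separate, relaxed molecules of the two sides at M06-2X/6-311+G(d,p)//B3LYP-D3(BJ)/def2-SVP in the gas phase and a reaction energy of -13.1 kcal/mol in electronic energy between the separate, relaxed molecules of the two sides at M06-2X/def2-TZVP//B3LYP-D3(BJ)/def2-SVP in the gas phase. Then you have a reaction energy of -13.5 kcal/mol in electronic energy between the separate, relaxed molecules of the two sides at PBE0-D3(BJ)/def2-TZVP//B3LYP-D3(BJ)/def2-SVP in the gas phase. The final entry is a reaction energy of -17.2 kcal/mol in electronic energy between the separate, relaxed molecules of the two sides at ωB97X-D/6-311+G(d,p)//B3LYP-D3(BJ)/def2-SVP in the gas phase.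

Which way, and by how much, does each level shift the barrier? Take them in the same order. Going from B3LYP-D3(BJ)/def2-SVP to B3LYP-D3(BJ)/6-31G(d)//B3LYP-D3(BJ)/def2-SVP, in electronic energy in the gas phase, lowers the barrier, counted from the reactant at its lowest located minimum, by 1.3 kcal/mol. Going from B3LYP-D3(BJ)/def2-SVP to M06-2X/6-311+G(d,p)//B3LYP-D3(BJ)/def2-SVP, in electronic energy in the gas phase, raises the barrier, counted from the reactant at its lowest located minimum, by 6.9 kcal/mol. Going from B3LYP-D3(BJ)/def2-SVP to M06-2X/def2-TZVP//B3LYP-D3(BJ)/def2-SVP, in electronic energy in the gas phase, raises the barrier, counted from the reactant at its lowest located minimum, by 8.1 kcal/mol. Going from B3LYP-D3(BJ)/def2-SVP to PBE0-D3(BJ)/def2-TZVP//B3LYP-D3(BJ)/def2-SVP, in electronic energy in the gas phase, raises the barrier, counted from the reactant at its lowest located minimum, by 2.9 kcal/mol. Going from B3LYP-D3(BJ)/def2-SVP to ωB97X-D/6-311+G(d,p)//B3LYP-D3(BJ)/def2-SVP, in electronic energy in the gas phase, raises the barrier, counted from the reactant at its lowest located minimum, by 5.1 kcal/mol.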